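Start with what sits on the reacting atoms. In `CC(C)O[C:7](=[O:1])[CH:5]=[C:3]=[O:9]`, C3 is the middle carbon of the ketene unit and carries O9. Its neighbour C5 holds one hydrogen and joins C3 to C7. C7 is the carbon of the ester group, with the carbonyl oxygen O1 and an isopropyl group on its other oxygen. In `CO[C:10]#[CH:4]`, C10 carries the methoxy group, and C4 is the alkyne end with its hydrogen.

The whole step, drawn with labels, is `CC(C)O[C:7](=[O:1])[CH:5]=[C:3]=[O:9].CO[C:10]#[CH:4]>>CO[c:10]1[o:1][c:7](OC(C)C)[cH:5][c:3](=[O:9])[cH:4]1`. The step drawn here, read from left to right, is a [4+2] cycloaddition of an alpha-oxoketene with an alkyne to a 4H-pyran-4-one.

Two bonds form, O1-C10 and C3-C4. The new ring takes in O1, C7, C5, C3, C4 and C10.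

The forecaster reasoned that C3 should be the electrophilic site and that C4 should be the nucleophilic end of the alkyne. It reasoned that C4 would attack C3 first and that the methoxy group would support positive character building up at C10. O1 would then swing in and close onto C10, leaving O1-C10 still long at the saddle point. The forecaster pictured two stages through a single transition state, with a flat, stretched region on the way down before the second bond shuts. The forecaster argued that an alkyne would be a stiffer partner than an alkene and that the new charge would be only partly spread out. The forecaster concluded that the transition state would be central, roughly midway along the formation of C3-C4.

For the energies that follow, the level is B3LYP-D3(BJ)/def2-SVP in the gas phase and the energies are given in electronic energy, unless something else is named; a barrier is counted from the complex of the two partners. For the bonds, bond orders are Wiberg bond orders in the IAO basis.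

How high is the climb? The calculation gives a barrier in electronic energy above the complex of the two partners at ωB97M-V/def2-TZVP//B3LYP-D3(BJ)/def2-SVP in the gas phase that comes to 16.7 kcal/mol. Beside it stands a barrier in electronic energy above the complex of the two partners at B3LYP-D3(BJ)/def2-SVP in the gas phase that comes to 11.5 kcal/mol. The blind forecast of 18.0 kcal/mol for the barrier in electronic energy above the complex of the two partners at B3LYP-D3(BJ)/def2-SVP in the gas phase was 6.5 kcal/mol too high.

Where does the transition state lie? The transition state comes at 19% of the stretch of the path in which the bonds change. The blind forecast that the transition state would be central does not hold: judged by how far the bond changes have come at the transition state, 17% on average (under 40% early, over 60% late), the transition state is early; the per cent of the stretch says where it lies on the way, which is another measure.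

Now watch the pair C3-C4 and O1-C10. 26% into the stretch of the path in which the bonds change, the electronic energy at B3LYP-D3(BJ)/def2-SVP in the gas phase stands at 11.0 kcal/mol above the complex of the two partners; O1-C10 is 2.66 Å long (bond order 0.03), C3-C4 is 1.89 Å long (0.49).

Do the two new bonds change together or one after the other? The blind forecast that C3-C4 would change before O1-C10 along the path holds: along the path C3-C4 changes before O1-C10. C3-C4 reaches half of its change at 28% of the stretch of the path in which the bonds change, and O1-C10 reaches half of its change at 75% of that stretch.

On the shape of the path, the blind forecast that the path would run in two stages holds: the path runs in two stages through a single transition state, with no minimum between them.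

Back to O1 and C10, the atoms of the second new bond. 74% into the stretch of the path in which the bonds change, the electronic energy at B3LYP-D3(BJ)/def2-SVP in the gas phase stands at 4.3 kcal/mol below the complex of the two partners; O1-C10 is 1.93 Å long (bond order 0.51), C3-C4 is 1.52 Å long (0.95). At 74% of that stretch the path is not yet at its end: the energy there lies 46.4 kcal/mol above the minimum at the product end of the path. The step has a -50.7 kcal/mol reaction energy in electronic energy between the minima at the two ends of the path at B3LYP-D3(BJ)/def2-SVP in the gas phase.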